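The bonds to be made and broken run between the labelled atoms of this reaction: `C[C:8]#[N+:6][S-:7].CO[C:2]1=[CH:9]CCCC1=O>>CO[C@:2]12C(=O)CCC[C@H:9]1[S:7][N:6]=[C:8]2C`. As drawn, from left to right, this step is a 1,3-dipolar cycloaddition of a nitrile sulfide to an alkene.

Which bonds are made, and which are broken? Two bonds form. C8-C2 joins the carbon of the nitrile sulfide to the ring carbon that holds the methoxy group. S7-C9 joins the sulfur to the other alkene carbon. No bond breaks outright. C2-C9 drops to a single bond, and C8-N6, a triple bond on the left of the arrow, is drawn as a double bond on the right.

What is the first molecule? It is a nitrile sulfide, an open chain of the three atoms C8, N6 and S7. A methyl group sits on C8. N6 bears the formal positive charge and S7 the formal negative charge, and S7 carries no other group.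

What is the second molecule? It is a cyclohexenone, a six-membered ring that holds the alkene C2-C9 and a ketone carbonyl group. The two alkene carbons differ. C2 bears the methoxy group through its oxygen and is bonded directly to the carbonyl carbon, so the alkene and the ketone are conjugated. C9 bears one hydrogen and is bonded to a methylene group. Three methylene groups in a row lead from C9 round the ring to the carbonyl carbon.

What does the product look like at these atoms? It has a five-membered ring of C2, C9, S7, N6 and C8, and this ring shares the bond C2-C9 with the six-membered ring, so the product is bicyclic. C2 holds four bonds to heavy atoms: the methoxy oxygen, the carbonyl carbon, C8 and C9. C9 holds S7, C2, a methylene carbon and its hydrogen. Both are drawn as stereocentres. C8 keeps its methyl group and is doubly bonded to N6, and S7 links N6 to C9 through two single bonds. The ketone stands unchanged beside C2, and the product carries no formal charges.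

Energies are electronic, at B3LYP-D3(BJ)/def2-SVP in the gas phase, counted from the complex of the two partners; how far a bond has come means the share made of its change in Wiberg bond order between the path's two ends. This step's barrier is 19.8 kcal/mol and its reaction energy -18.3 kcal/mol. The saddle point in numbers: C8-C2 2.19 Å (bond order 0.31) and S7-C9 2.53 Å (bond order 0.38). At the saddle point the two forming bonds have come 37% of their way on the mean; its class, 410 steps computed alike, has a median of 27%, with eight of ten from 22% to 32%: this step lies over the upper end of that span. These steps split at their median reaction energy, -33.6 kcal/mol: the more downhill half has its saddle points at a median of 26%, the other half at 29%: in this class the bonds have come less far at the saddle points of the more downhill steps; this step is of the less downhill half. Its class beside two others computed alike, in the order of their median reaction energies; each gives that median and the median of how far the bonds have come at the saddle points: this step's own class, 410 steps: -33.6 kcal/mol, 27%; 162 steps of the kind a [3,3]-sigmatropic rearrangement of an allylic cyanate or thiocyanate to an isocyanate or isothiocyanate: -29.8 kcal/mol, 38%; 71 steps of the kind a 1,3-dipolar cycloaddition of nitrous oxide to an alkene: +0.9 kcal/mol, 42%. Within 5 points of the median of this step's class: there lie eight of ten or more of its steps, and so much a next step of the class has to allow for; less far the more downhill that next step is. On the same geometries the more reliable ωB97M-V/def2-TZVP gives this step a reaction energy of -28.7 kcal/mol. At ωB97M-V/def2-TZVP the median reaction energy for this step's class would be about -44 kcal/mol in place of -33.6 kcal/mol. At ωB97M-V/def2-TZVP the median reaction energy for the 1,3-dipolar cycloaddition of nitrous oxide to an alkene would be about -5 kcal/mol in place of +0.9 kcal/mol, so over half of the steps counted for it are downhill, not uphill.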